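On seeing `C(C=C(C)C)C[C@@]1(C)[C@@H]2[C@@H]([CH:6]=[O:4])[C@@](O)(C[C@H]2C(=O)C(=CC1)CO)C.[C@H]1(CCC[N:2]1/[CH:10]=[CH:7]/C)[C:3](=O)[OH:8]>>C1[C@H](/[N+:2](CC1)=[CH:10]/[C@@H:7](C)[C@H:6]([C@@H]1[C@H]2[C@@](C)(CC=C(C([C@@H]2C[C@@]1(O)C)=O)CO)CCC=C(C)C)[OH:4])[C:3]([O-:8])=O` the forecaster thought that C7 of the enamine would attack the aldehyde carbon C6 and that the acid would hand its proton H8 from O8 to O4. The change drawn is an addition of a proline enamine to an aldehyde.

The substrate brings the aldehyde group with C6 and O4. The propanal proline enamine brings C7, C10, N2 and the acid group with H8. As drawn, C6-C7 and O4-H8 form and H8-O8 breaks in the same step. C10-C7 turns into a single bond, N2-C10 becomes double and C6-O4 turns into a single bond. The product carries a positive charge on N2 and a negative charge on O8.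

The forecaster argued that nothing in the gas phase would stabilise the charge separation, so the proton should move substantially as C6-C7 forms. A bare alkoxide next to an iminium would be very costly. The forecaster judged that the contact between the acid and the aldehyde would activate the carbonyl and keep the electronic barrier small. Contact between the large substrate and the pyrrolidine ring should help further. The forecaster expected a penalty at C6 from the ring-fusion carbon and the tertiary carbinol beside the aldehyde, and it reasoned that this penalty would offset part of the attractive contact. Bringing two molecules together should also cost free energy. The forecaster weighed these items and settled on one figure for the barrier.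

The forecaster inferred a rather late transition state because the product should lie uphill in the gas phase. It reasoned that C6-C7 should have a length typical of such additions. The forecaster expected H8-O8 to be clearly stretched, with the proton shared but closer to O8.

Energies are gas-phase free energy (298 K, 1 atm, low modes after Grimme), measured from the separated molecules. Behind both energies and geometries stands the neural network potential OrbMol v2.

This step has a barrier of 20.3 kcal/mol. The blind forecast of 17.0 kcal/mol for the barrier proved 3.3 kcal/mol too low. For the reaction as drawn, the calculation gives a reaction energy that comes to 7.6 kcal/mol between the separated, relaxed molecules of the two sides. The barrier is that of a single starting conformer.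

Now the geometry, with the new carbon-carbon bond as the first question. The computed saddle point has C6-C7 measuring 2.03 Å in the transition structure. The forecast of 1.95 Å for C6-C7 came out 0.08 Å too short. Beside it stands C6-C7 at 1.57 Å at the path's product end.

Wiberg bond orders were taken from GFN2-xTB. The new carbon-carbon bond shows a C6-C7 bond order of 0.41 in the transition state. Within the enamine unit the saddle point has a C10-C7 bond order of 1.37 and an N2-C10 bond order of 1.42. The aldehyde and the acid group contribute a C6-O4 bond order of 1.42 and an O8-C3 bond order of 1.23.

Then the proton. Its contact with the aldehyde oxygen comes with an O4-H8 bond order of 0.16. The lengths for that contact are O4-H8 at 1.49 Å at the saddle and O4-H8 at 0.99 Å at the product end of the path. The acid's own bond to the proton has an H8-O8 bond order of 0.68 in the transition state. Set side by side, that bond shows H8-O8 of length 0.98 Å at the path's start and H8-O8 at 1.03 Å at the saddle point. The guess of 1.15 Å for H8-O8 turned out 0.12 Å too long. The potential approximates ωB97M-V with def2-TZVPD. A correction fitted to DFT on similar steps lowered the energy of the saddle point by three tenths of a kcal/mol. A hydrogen bond that is not drawn joins a hydroxyl hydrogen of the substrate to O4 at the saddle point and at the end.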